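Question: for the rearrangement `C[CH:7]([N:5]=[C:3]=O)[C:9](=O)[OH:4]>>C/[C:7](=[N:5]/[C:3](=O)[OH:4])[CH:9]=O`, how high is the barrier, how long are the two breaking bonds at the saddle point, and where on the path does the saddle point lie?

The forecaster could see the two drawn structures, the bonds that change, the level and the medium; it could see no energy, no length and no bond order. The structures themselves say this much. In `C[CH:7]([N:5]=[C:3]=O)[C:9](=O)[OH:4]` the carbon C7 bears a methyl group, the hydrogen H7, the isocyanate nitrogen N5 and the carboxyl carbon C9. In `C/[C:7]([CH:9]=O)=[N:5]/[C:3](=O)[OH:4]` the hydroxyl oxygen O4 sits on the former isocyanate carbon C3, and the former H7 sits on C9, which has become an aldehyde carbon. C9-H7 forms and C3-O4 forms; C7-H7 breaks and C9-O4 breaks. C7-N5 rises to a double bond, and C3-N5 drops to a single bond.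

The forecaster reasoned that one transition state would have to carry an oxygen migration and a hydride shift between neighbouring carbons. It thought that the isocyanate carbon would draw O4 and that the lone pair on nitrogen would push toward the new imine. It reasoned that the methyl group would steady some positive character on C7. In the forecaster's view nothing would spare the molecule the breaking of a strong bond from carbon to hydrogen and a bond from carbon to oxygen in one act, so it expected a very high barrier. For the geometry it expected the hydride to have moved off C7 by a clear stretch. It expected the bond from C9 to O4 to be stretched beyond a normal single bond, since the oxygen should already be reaching for C3. The forecaster judged that breaking and making would both be advanced while neither product bond would be complete, so it expected a saddle point in the middle of the path.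

Now the computed geometry, beginning with the migrating hydrogen. The reacting atoms form a ring of six atoms at the transition state. The optimised structures have a C7-H7 distance of 1.11 Å at the reactant end of the path and a C7-H7 distance of 1.90 Å at the transition state. For this length, the forecast of 1.35 Å for C7-H7 is 0.55 Å shorter than the calculated value. The hydrogen's new partner is C9, and the saddle point shows a C9-H7 distance of 1.19 Å.

The oxygen comes next. The calculation finds a C9-O4 distance of 1.34 Å at the reactant end of the path and a C9-O4 distance of 1.51 Å at the transition state. The forecast of 1.90 Å for C9-O4 is 0.39 Å longer than the calculated value. On the other side of the oxygen stands a C3-O4 distance of 2.06 Å.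

How high is the climb? As a convention, energies are given in electronic energy at M06-2X/def2-TZVP//B3LYP-D3(BJ)/def2-SVP in the gas phase, unless something else is named, and a barrier is counted from the minimum at the reactant end of the path. The rearrangement has a 78.8 kcal/mol barrier in electronic energy above the minimum at the reactant end of the path at M06-2X/def2-TZVP//B3LYP-D3(BJ)/def2-SVP in the gas phase. Against that number, the blind forecast of 62.0 kcal/mol for the barrier in electronic energy above the minimum at the reactant end of the path at M06-2X/def2-TZVP//B3LYP-D3(BJ)/def2-SVP in the gas phase lies 16.8 kcal/mol under the calculated value. The products come out at a reaction energy of 20.2 kcal/mol in electronic energy between the minima at the two ends of the path at M06-2X/def2-TZVP//B3LYP-D3(BJ)/def2-SVP in the gas phase.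

How far have the bonds come at the top? Here by bond order is meant the Wiberg bond order in the IAO basis, by charge the IAO charge, at B3LYP-D3(BJ)/def2-SVP. For the hydrogen, C7-H7 has covered 87% of the way to its product bond order at the transition state, and C9-H7 has covered 80% of the way to its product bond order. For the oxygen, C9-O4 has covered 33% of the way to its product bond order, and C3-O4 has covered 20% of the way to its product bond order. Over the set, the four forming and breaking bonds have made 55% of their change in bond order on average. Concerning the place of the saddle point on the path, the blind forecast that the transition state would be central holds: the saddle point is central.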